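`COC(OC)[C:8]1=[CH:2][CH:7]=[CH:6][S:1][C:3]1(C)C`

Two methyl groups sit on the saturated ring carbon C3 and a dimethoxymethyl group sits on the neighbouring C8 in the reaction as drawn: `COC(OC)[C:8]1=[CH:2][CH:7]=[CH:6][S:1][C:3]1(C)C>>COC(OC)[C:8](/[CH:2]=[CH:7]\[CH:6]=[S:1])=[C:3](C)C`. The step drawn here, read from left to right, is a six-electron ring opening of a 2H-thiopyran, in which the bond from sulfur to the saturated ring carbon breaks, to an open-chain thiocarbonyl compound with a cis middle double bond. The reactant is a six-membered ring of S1, C3, C8, C2, C7 and C6, with double bonds at C8-C2 and C7-C6. S1 is the one heteroatom in the ring, bonded by single bonds to C3 and C6, and C2, C7 and C6 each bear one hydrogen. The dimethoxymethyl group has two methoxy groups and one hydrogen on its central carbon. S1-C3 breaks, and the ring opens. S1-C6 rises to a double bond, which makes S1 a terminal atom with C6 as its one neighbour. C3-C8 rises to a double bond, and C3 is now the dimethyl-substituted end of a carbon-carbon double bond. C8-C2 drops to a single bond, C2-C7 rises to a double bond, and C7-C6 drops to a single bond. Counted from the reactant at its lowest located minimum: electronic energies, gas phase, geometries from B3LYP-D3(BJ)/def2-SVP throughout. From B3LYP/def2-SVP to B3LYP-D3(BJ)/def2-SVP this step's barrier goes from 23.5 kcal/mol to 24.2 kcal/mol: by +0.7 kcal/mol. The moves of 290 steps computed alike in its class have the median +0.1 kcal/mol; between -0.1 kcal/mol and +0.5 kcal/mol fall eight of ten moves: this step lies over the upper end of that span. In the median the class hardly moves, by +0.1 kcal/mol: what matters is the allowance; for a next step computed alike expect the barrier at B3LYP-D3(BJ)/def2-SVP within 0.4 kcal/mol of its barrier at B3LYP/def2-SVP plus the class's median: of the steps counted, eight of ten or more bear that out. With nothing added this step's barriers at B3LYP/def2-SVP and at B3LYP-D3(BJ)/def2-SVP lie 0.7 kcal/mol apart; the median puts the sum at 23.6 kcal/mol, a distance of 0.6 kcal/mol: outside the allowance. The 290 steps counted include this step. B3LYP-D3(BJ)/def2-SVP puts this step's barrier too low: on the same geometries ωB97M-V/def2-TZVP gives 32.4 kcal/mol.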